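`FC(F)(F)[C:2](/[CH:8]=[CH:5]\[CH:9]=[CH2:6])=[CH2:1]>>FC(F)(F)[C:2]1=[CH:8][CH:5]=[CH:9][CH2:6][CH2:1]1`

`C[C:2](/[CH:8]=[CH:5]\[CH:9]=[CH2:6])=[CH2:1]>>C[C:2]1=[CH:8][CH:5]=[CH:9][CH2:6][CH2:1]1`

The pair shown is made of two reactions of a single class: each time, from left to right as drawn, a 6 pi electrocyclic ring closure.

The two structures differ in one place: the group on C2 is a trifluoromethyl group in the trifluoromethyl member and a methyl group in the methyl member. On the left-hand side of each member stands an open chain of six carbon atoms, running C1, C2, C8, C5, C9, C6, with three double bonds and a methylene group at each end. On the right-hand side stands a six-membered ring of the same six carbon atoms, with two double bonds. The right-hand side has one bond that the left-hand side lacks: C6-C1, a new single bond that joins the two ends of the chain and closes the ring. The three double bonds of the left-hand side are gone: C2-C1, C5-C8 and C6-C9 each drops to a single bond. C8-C2 and C9-C5 each rises to a double bond. The changed group stands on C2 on both sides of each member. C2 is itself an atom whose bonds change, and it is bonded to C1, one end of the new bond.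

Neither kind of energy has structures of its own: structures and harmonic frequencies are those of B3LYP-D3(BJ)/def2-SVP; the four reaction energies are computed at B3LYP-D3(BJ)/def2-SVP for the gas phase; reaction energies are ranked with their signs, the more negative being the lower, and not ranked at 1.0 kcal/mol or less apart; for both members the reaction energy is taken between the reactant and the product, each at its lowest located minimum, right-hand side less left-hand side; in the free energies the temperature is 298.15 K and each molecule is an ideal gas at 1 atm.

In electronic energy the trifluoromethyl member shows a reaction energy of -23.1 kcal/mol, the methyl member one of -20.3 kcal/mol: a difference of 2.8 kcal/mol, and the trifluoromethyl member lies lower.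

In free energy, -20.2 kcal/mol is computed as the reaction energy of the trifluoromethyl member, -17.6 kcal/mol as that of the methyl member; the trifluoromethyl member's reaction energy is the lower of the two, by 2.6 kcal/mol.

Subtracting the trifluoromethyl member's reaction energy from the methyl member's gives the energy of a formal exchange: the methyl member's reaction forwards, the trifluoromethyl member's backwards.

The shifts from electronic energy to free energy are +2.9 kcal/mol (the trifluoromethyl member) and +2.7 kcal/mol (the methyl member); the difference was +2.8 kcal/mol and becomes +2.6 kcal/mol: a change of 0.2 kcal/mol.

From 97 reactions of this class 146 pairs were formed and counted: the median sizes are 3.2 kcal/mol for the shift of a reaction energy and 0.2 kcal/mol for the change of a difference; in eight pairs out of ten the change stays at 0.7 kcal/mol or less; ranking is possible in electronic energy for 101 pairs: in free energy the ranking comes out the same in 84, opposite in none, too close to call in 17; the pairs counted for the class include this pair.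

Given a further pair from this class, estimate the difference in free energy by the one in electronic energy; eight times out of ten the two lie within 0.7 kcal/mol; the ranking is kept in 84 of 101 ranked pairs; one reaction energy alone shifts by 3.2 kcal/mol in the median, at least double the 0.2 kcal/mol of a difference; whether the harmonic treatment is right in itself, these counts do not say.

Carried over unchanged, this pair's difference would be off by 0.2 kcal/mol, within the 0.7 kcal/mol allowed; and the trifluoromethyl member keeps the lower reaction energy from electronic energy to free energy.

How often such an estimate holds was counted on some computed cases of the class; for further cases it may hold less often.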